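How close can a forecast made from the bare structures come to the calculated transition state of this reaction?

Begin with what the forecaster could see, and what not. It had the drawn molecules, the bonds that change, the level of theory and the medium, and it had no number of the calculation. Here is the reaction it looked at: `Fc1ccc([C:2]#[N+:4][O-:5])cc1.C/[CH:7]=[CH:8]/C(F)(F)F>>C[C@H:7]1[O:5][N:4]=[C:2](c2ccc(F)cc2)[C@@H:8]1C(F)(F)F`. As drawn, from left to right, this step is a 1,3-dipolar cycloaddition of a nitrile oxide to an alkene. Partner A is `[O-:5][N+:4]#[C:2]c1ccc(F)cc1`, which bears C2, N4 and O5, and partner B is `C/[CH:7]=[CH:8]/C(F)(F)F`, which bears C7 and C8.

Let us read the drawing atom by atom, as it did. In partner A, C2 carries the fluorophenyl ring and is triply bonded to N4. N4 bears a formal positive charge and is joined to O5, which bears a formal negative charge. Partner B has a double bond between C7 and C8, with a methyl group on C7 and a trifluoromethyl group on C8. In the product, C2 is joined to C8 and O5 to C7, so a five-membered ring closes. Two new bonds form, C2-C8 and O5-C7, while C2-N4 drops to a double bond and C8-C7 drops to a single bond.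

What did the forecaster make of this? It expected conjugation with the fluorophenyl ring to stabilise partner A and so to raise the barrier. The forecaster thought the trifluoromethyl group would activate partner B toward the dipole. It reasoned that the space this group takes up near the forming carbon-carbon bond would work against that. The forecaster judged the barrier from these points and named a figure for it. The forecaster reasoned that a strongly exothermic step should have an early transition state with long forming bonds. It expected C2-C8 to be the shorter of the two forming bonds and O5-C7 the longer.

Now to the calculation, and to the climb. Unless something else is named, an energy here is an electronic energy at ωB97M-V/def2-TZVP on geometries from B3LYP-D3(BJ)/def2-SVP in the gas phase, and a barrier is counted from the separated molecules. The calculation first yields an 8.3 kcal/mol barrier in electronic energy above the separated molecules at B3LYP-D3(BJ)/def2-SVP in the gas phase. The climb then comes out as a 13.0 kcal/mol barrier in electronic energy above the separated molecules at ωB97M-V/def2-TZVP//B3LYP-D3(BJ)/def2-SVP in the gas phase. The blind forecast of 15.5 kcal/mol for the barrier in electronic energy above the separated molecules at ωB97M-V/def2-TZVP//B3LYP-D3(BJ)/def2-SVP in the gas phase lies 2.5 kcal/mol over the calculated value.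

What does the climb cost each partner? The electronic distortion energy of partner B at B3LYP-D3(BJ)/def2-SVP in the gas phase, 7.0 kcal/mol, is smaller than that of partner A, 18.7 kcal/mol. Set against this is an electronic interaction energy of -17.5 kcal/mol between the two distorted partners at the transition state at B3LYP-D3(BJ)/def2-SVP in the gas phase. Among the frontier orbitals, the gap from the HOMO of partner B to the LUMO of partner A at B3LYP-D3(BJ)/def2-SVP, 6.3 eV, is larger than the gap from the HOMO of partner A to the LUMO of partner B at B3LYP-D3(BJ)/def2-SVP, 6.0 eV. The step as a whole has a reaction energy in electronic energy between the separate, relaxed molecules of the two sides at ωB97M-V/def2-TZVP//B3LYP-D3(BJ)/def2-SVP in the gas phase that comes to -49.8 kcal/mol.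

Next, the geometry of the forming bonds, one at a time. The computed path has a C2-C8 distance of 1.52 Å at the product end of the path and a C2-C8 distance of 2.27 Å at the transition state. The forecast of 2.20 Å for C2-C8 is 0.07 Å shorter than the calculated value and counts as a hit. For the carbon-oxygen bond, the optimised structures have an O5-C7 distance of 1.45 Å at the product end of the path and an O5-C7 distance of 2.23 Å at the transition state. The forecast of 2.42 Å for O5-C7 is 0.19 Å longer than the calculated value.

That leaves the question of how far the bonds have come. By bond order is meant the Wiberg bond order in the IAO basis, by charge the IAO charge, at B3LYP-D3(BJ)/def2-SVP. The bond order of C2-C8 at the transition state, 0.28, and that of O5-C7, 0.24, are about the same. C2-C8 stands at 29% of its change in bond order at the transition state, and O5-C7 stands at 27% of its change in bond order. The two forming bonds have made 28% of their change in bond order on average. The bonds already present in the partners stand at a C2-N4 bond order of 2.08, a C8-C7 bond order of 1.58 and an O5-N4 bond order of 1.40. The two partners carry a net charge of 0.00 e on partner A at the transition state and a net charge of 0.00 e on partner B at the transition state. The path has a single stage. As to the look of the transition state, the blind forecast that the transition state would be early holds: the saddle point is early.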